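`CC/[C:5]([C:8](C)=[O:2])=[C:9](\C)[CH3:6]`

Let us look at the board for a while and leave the numbers aside. C5 carries an ethyl group and is double-bonded to C9. C8 is the carbonyl carbon, bearing O2 and a methyl group, and it stands next to C5. C9 carries two methyl groups, and C6 is the methyl carbon cis to the carbonyl group, with H6 among its hydrogens.

Here is the step as we draw it: `CC/[C:5]([C:8](C)=[O:2])=[C:9](\C)[CH3:6]>>CC/[C:5](=[C:8](\C)[OH:2])[C:9](C)=[CH2:6]`. As drawn, from left to right, this step is a [1,5] sigmatropic shift of hydrogen from a methyl group, cis to the carbonyl group, to the oxygen of an enone or enal, giving a dienol.

Reading the two ends against each other, we see H6-C6 break and a new H6-O2 bond form. C6-C9 rises to a double bond and C5-C8 rises to a double bond, while C9-C5 and C8-O2 each drop to a single bond.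

What would we guess with only this drawing in hand? The forecaster pictured H6 sitting roughly midway between carbon and oxygen during the reorganisation of the pi bonds. It reasoned that the oxygen end would help a little as a better hydrogen acceptor. It expected the alkyl groups on C5 and C9 to support the partial positive character along the chain. The forecaster thought the twisted reactant would be somewhat less stable and reach the cyclic geometry more easily. The forecaster guessed a figure for the barrier from these points. The forecaster reasoned that turning a ketone into an enol should cost energy. It expected the extended conjugation of the dienol to offset part of that cost and no more. The forecaster concluded that the step should end uphill.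

How high is the climb? First we fix our convention: unless something else is named, barriers are counted from the reactant at its lowest located minimum and given in electronic energy, in the gas phase, at ωB97M-V/def2-TZVP//B3LYP-D3(BJ)/def2-SVP. For this saddle point the calculation finds a barrier of 30.1 kcal/mol at ωB97M-V/def2-TZVP//B3LYP-D3(BJ)/def2-SVP in the gas phase, in electronic energy, above the reactant at its lowest located minimum. Concerning the climb itself, the blind forecast of 36.0 kcal/mol for the barrier in electronic energy above the reactant at its lowest located minimum at ωB97M-V/def2-TZVP//B3LYP-D3(BJ)/def2-SVP in the gas phase proved 5.9 kcal/mol too high.

Now we bring in the vibrations. Next on the board comes a barrier of 27.1 kcal/mol at ωB97M-V/def2-TZVP//B3LYP-D3(BJ)/def2-SVP in the gas phase, in electronic energy with zero-point energy, above the reactant at its lowest located minimum.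

The enthalpy of activation is the heat content of the saddle point minus that of the reactant, with the zero-point and thermal energies included beside the electronic energy. In that kind of energy we write a barrier of 26.6 kcal/mol at ωB97M-V/def2-TZVP//B3LYP-D3(BJ)/def2-SVP in the gas phase, in enthalpy, above the reactant at its lowest located minimum.

Free energy takes the next line, where we have a barrier of 27.7 kcal/mol at ωB97M-V/def2-TZVP//B3LYP-D3(BJ)/def2-SVP in the gas phase, in free energy (harmonic, 1 atm), above the reactant at its lowest located minimum. Treating the low modes after Grimme, we arrive at a barrier of 27.5 kcal/mol at ωB97M-V/def2-TZVP//B3LYP-D3(BJ)/def2-SVP in the gas phase, in free energy (low modes after Grimme, 1 atm), above the reactant at its lowest located minimum. With the standard state changed, this treatment brings us to a barrier of 27.5 kcal/mol at ωB97M-V/def2-TZVP//B3LYP-D3(BJ)/def2-SVP in the gas phase, in free energy (low modes after Grimme, 1 M), above the reactant at its lowest located minimum. The harmonic treatment at that standard state leaves us with a barrier of 27.7 kcal/mol at ωB97M-V/def2-TZVP//B3LYP-D3(BJ)/def2-SVP in the gas phase, in free energy (harmonic, 1 M), above the reactant at its lowest located minimum.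

Where does the step lead? The path shows a reaction energy of 10.4 kcal/mol at B3LYP-D3(BJ)/def2-SVP in the gas phase, in electronic energy, between the minima at the two ends of the path. It also shows a reaction energy of 9.1 kcal/mol at ωB97M-V/def2-TZVP//B3LYP-D3(BJ)/def2-SVP in the gas phase, in electronic energy, between the minima at the two ends of the path. The step carries a reaction energy of 9.1 kcal/mol at ωB97M-V/def2-TZVP//B3LYP-D3(BJ)/def2-SVP in the gas phase, in electronic energy, between the reactant and the product, each at its lowest located minimum. The blind forecast of 11.0 kcal/mol for the reaction energy in electronic energy between the reactant and the product, each at its lowest located minimum at ωB97M-V/def2-TZVP//B3LYP-D3(BJ)/def2-SVP in the gas phase proved 1.9 kcal/mol too high, which counts as a hit.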